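The bonds to make and break can be read straight off the drawing, `CC/[CH:2]=[N+:7](/C)[O-:8].C[C:4](C)=[CH:3]C(F)(F)F>>CC[C@H:2]1[N:7](C)[O:8][C:4](C)(C)[C@H:3]1C(F)(F)F`. C2-C3 forms and O8-C4 forms. C2-N7 drops to a single bond, and C3-C4 drops to a single bond. On one partner, C2 carries an ethyl group, N7 carries a methyl group and a positive charge, and O8 carries a negative charge. On the other, C3 carries the trifluoromethyl group and C4 carries two methyl groups. The product `CC[C@@H]1[C@H](C(F)(F)F)C(C)(C)ON1C` has no formal charges and contains a five-membered ring. As drawn, from left to right, this step is a 1,3-dipolar cycloaddition of a nitrone to an alkene. The saddle point between the two ends has the exo shape.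

Anyone handed a barrier for this step needs to ask a few things. How high is the climb? Counted from what? How much does the answer move with the method behind it?

For the numbers, what follows is electronic energy at ωB97M-V/def2-TZVP on geometries from B3LYP-D3(BJ)/def2-SVP in the gas phase, with each barrier counted from the separated molecules, wherever nothing else is named. The exo saddle point stands at a 14.6 kcal/mol barrier in electronic energy above the separated molecules at ωB97M-V/def2-TZVP//B3LYP-D3(BJ)/def2-SVP in the gas phase.

The two partners can also start out as a complex, the minimum at the reactant end of the path. From that starting point, the calculation arrives at a 21.9 kcal/mol barrier in electronic energy above the complex of the two partners at ωB97M-V/def2-TZVP//B3LYP-D3(BJ)/def2-SVP in the gas phase. How far apart are the two starting points on the level used for the geometries? Counted from the complex of the two partners the barrier in electronic energy at B3LYP-D3(BJ)/def2-SVP in the gas phase is 10.6 kcal/mol higher than counted from the separated molecules. The depth of the complex is no sharp number here: in a double-zeta basis close partners borrow each other's basis functions, and that lowers both the complex and the transition state by a few kcal/mol against the separated molecules.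

Now for the method itself. Keep the structures and change only the way the energy is worked out: what happens to the climb?

On the geometries optimised at B3LYP-D3(BJ)/def2-SVP, the saddle point's and those of the minima on both sides, the barrier in electronic energy above the separated molecules in the gas phase comes to 8.2 kcal/mol at B3LYP-D3(BJ)/def2-SVP, 19.0 kcal/mol at B3LYP/6-31G(d), 16.0 kcal/mol at M06-2X/def2-TZVP, 17.4 kcal/mol at ωB97X-D/def2-TZVP and 14.6 kcal/mol at ωB97M-V/def2-TZVP. Taken one at a time against the level of the geometries, going from B3LYP-D3(BJ)/def2-SVP to B3LYP/6-31G(d)//B3LYP-D3(BJ)/def2-SVP, in electronic energy in the gas phase, raises the barrier, counted from the separated molecules, by 10.8 kcal/mol. Likewise, going from B3LYP-D3(BJ)/def2-SVP to M06-2X/def2-TZVP//B3LYP-D3(BJ)/def2-SVP, in electronic energy in the gas phase, raises the barrier, counted from the separated molecules, by 7.8 kcal/mol. And going from B3LYP-D3(BJ)/def2-SVP to ωB97X-D/def2-TZVP//B3LYP-D3(BJ)/def2-SVP, in electronic energy in the gas phase, raises the barrier, counted from the separated molecules, by 9.2 kcal/mol.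

Where does the step lead once the ring has closed?

The step ends with a reaction energy that comes to -18.9 kcal/mol in electronic energy between the minima at the two ends of the path at B3LYP-D3(BJ)/def2-SVP in the gas phase. The other figure is a reaction energy that comes to -25.0 kcal/mol in electronic energy between the minima at the two ends of the path at ωB97M-V/def2-TZVP//B3LYP-D3(BJ)/def2-SVP in the gas phase.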